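`[CH2:2]=[CH:7][CH:8]=[CH2:6].Clc1ccccc1[CH:9]=[O:5]`

Which groups sit on or next to the reacting atoms? On one side stands the diene `[CH2:2]=[CH:7][CH:8]=[CH2:6]`, whose carbons C2, C7, C8 and C6 carry hydrogen alone, and this partner is the same throughout. On the other side stands an aldehyde, with C9 and O5 as its reacting pair, and the group on C9 is the one thing that varies. The first member, as drawn, is `[CH2:2]=[CH:7][CH:8]=[CH2:6].Clc1ccccc1[CH:9]=[O:5]>>Clc1ccccc1[C@H:9]1[CH2:2][CH:7]=[CH:8][CH2:6][O:5]1`.

What must happen in every member? Two bonds form, C2-C9 and C6-O5, and a six-membered ring closes with O5 in it. C9-O5, C2-C7 and C6-C8 each drop to a single bond, and C7-C8 gains double-bond character.

What differs, then? In `[O:5]=[CH:9]c1ccccc1Cl`, the 2-chlorophenyl member, C9 carries a benzene ring with chlorine on the ring carbon next to the point of attachment. In `N#Cc1cccc([CH:9]=[O:5])c1`, the 3-cyanophenyl member, the ring bears a cyano group in the meta position. In `CC(=O)OC[CH:9]=[O:5]`, the acetoxymethyl member, a methylene group stands between C9 and the ester oxygen. In `[O:5]=[CH:9]C(F)F`, the difluoromethyl member, two fluorines sit on the carbon bonded to C9. That makes two pairs: a benzene ring on C9 in one, a saturated carbon on C9 in the other.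

What would one forecast from these drawings alone? The forecaster reasoned that the barrier would drop as the group on C9 pulled electron density out of the carbonyl. It also reasoned that conjugation with the carbonyl would raise the barrier, since the transition state would partly give that conjugation up. The forecaster judged that the difluoromethyl group would give the lowest barrier as the strongest inductive acceptor placed directly on C9. The acetoxymethyl member should come next because it would have no conjugation to lose. The forecaster thought that both aryl members would pay for conjugation between ring and carbonyl. The 3-cyanophenyl member should sit third because its cyano group would partly compensate. The 2-chlorophenyl member should stand highest because its chlorine would lie right beside C9 and would withdraw electrons less strongly than the cyano group.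

What has to be fixed before a barrier means anything? What follows is electronic energy at ωB97M-V/def2-TZVP on geometries from B3LYP-D3(BJ)/def2-SVP in the gas phase, with each barrier counted from the separated molecules, wherever nothing else is named. The blind forecast that the barriers would rise in the order the difluoromethyl member, the acetoxymethyl member, the 3-cyanophenyl member and the 2-chlorophenyl member holds as far as the calculation tells them apart: in rising order of the barrier in electronic energy above the separated molecules at ωB97M-V/def2-TZVP//B3LYP-D3(BJ)/def2-SVP in the gas phase: the difluoromethyl member, 19.5 kcal/mol; the 2-chlorophenyl member, 23.3 kcal/mol, and the acetoxymethyl member, 23.5 kcal/mol, and the 3-cyanophenyl member, 24.3 kcal/mol, about the same. Across the four members the calculation spans a range of 4.8 kcal/mol between the lowest and the highest value of the barrier in electronic energy above the separated molecules at ωB97M-V/def2-TZVP//B3LYP-D3(BJ)/def2-SVP in the gas phase in the series.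

What else changes from member to member? Start with the energy of the whole reaction. In rising order of the reaction energy in electronic energy between the separate, relaxed molecules of the two sides at ωB97M-V/def2-TZVP//B3LYP-D3(BJ)/def2-SVP in the gas phase: the difluoromethyl member, -33.9 kcal/mol; the acetoxymethyl member, -27.8 kcal/mol; the 2-chlorophenyl member, -26.5 kcal/mol, and the 3-cyanophenyl member, -25.6 kcal/mol, about the same.

How long is the forming C2-C9 at the saddle point? In rising order of the length of C2-C9 at the transition state: the difluoromethyl member, 2.03 Å, and the acetoxymethyl member, 2.04 Å, about the same; the 2-chlorophenyl member, 2.09 Å, and the 3-cyanophenyl member, 2.09 Å, about the same.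

And how evenly do the bonds change? One definition is needed for that question: the bond orders are of Wiberg's kind, in the IAO basis and the charges are IAO charges, at B3LYP-D3(BJ)/def2-SVP. In rising order of the synchronicity at the transition state: the difluoromethyl member, 0.82, and the acetoxymethyl member, 0.85, about the same; the 3-cyanophenyl member, 0.96, and the 2-chlorophenyl member, 0.97, about the same. Among the aryl members, at the transition state of the 2-chlorophenyl member, C2-C9 and C6-O5 are about equally far along, and at the transition state of the 3-cyanophenyl member, C2-C9 and C6-O5 are about equally far along.

How far has each member come at its saddle point? On average the two forming bonds stand at 44% of their change in bond order at the transition state of the 2-chlorophenyl member, and on average the two forming bonds stand at 43% of their change in bond order at the transition state of the 3-cyanophenyl member. For the aliphatic pair, on average the two forming bonds stand at 41% of their change in bond order at the transition state of the acetoxymethyl member, and on average the two forming bonds stand at 39% of their change in bond order at the transition state of the difluoromethyl member. In the calculation, the transition state of the difluoromethyl member is early. Of the remaining three, the transition state of the 2-chlorophenyl member is central, the transition state of the 3-cyanophenyl member is central, and the transition state of the acetoxymethyl member is central.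

What charge does the reacting carbon carry? The calculation assigns a charge of 0.15 e on C9 at the transition state of the 2-chlorophenyl member, a charge of 0.15 e on C9 at the transition state of the 3-cyanophenyl member and a charge of 0.16 e on C9 at the transition state of the acetoxymethyl member. Beside these stands a charge of 0.13 e on C9 at the transition state of the difluoromethyl member.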